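In `ClC(Cl)(Cl)[C:2]([O:8][C@@H:6](c1ccco1)[CH:3]=[CH2:5])=[NH:4]>>ClC(Cl)(Cl)[C:2](=[O:8])[NH:4][CH2:5]/[CH:3]=[CH:6]/c1ccco1`, N4-C5 has to be made and O8-C6 has to be broken. The step drawn here, read from left to right, is a [3,3]-sigmatropic rearrangement of an allylic imidate to an amide (the Overman type). The reactant is `[CH2:5]=[CH:3][C@@H:6]([O:8][C:2](=[NH:4])C(Cl)(Cl)Cl)c1ccco1`. Its C2 bears a trichloromethyl group, a double bond to N4 and a single bond to O8, and N4 carries one hydrogen. O8 links C2 to C6, a stereocentre that bears one hydrogen, C3 and a furan ring joined through the carbon next to the ring oxygen. C3 is double-bonded to C5, a methylene end. The product is `[O:8]=[C:2]([NH:4][CH2:5]/[CH:3]=[CH:6]/c1ccco1)C(Cl)(Cl)Cl`, with the trichloromethyl group on the carbonyl carbon C2. In the same step, C2-O8 rises to a double bond and N4-C2 drops to a single bond. C3-C5 drops to a single bond, and C6-C3 rises to a double bond. In the product, C5 is a methylene group between N4 and C3. C6 now bears the furan ring and one hydrogen and is no longer a stereocentre, and the double bond to C3 is drawn trans, with the furan ring and C5 on opposite sides. At the saddle point of the calculation, the reacting atoms form a ring of six atoms in the chair shape. A solvent model enters by single points alone, on the geometries optimised in the gas phase; the zero of every barrier is the reactant at its lowest located minimum; barriers are told in electronic energy, at B3LYP-D3(BJ)/def2-SVP. In the gas phase this step's barrier is 22.3 kcal/mol; in a conductor-like polarizable continuum model of toluene it is 20.1 kcal/mol, a shift of -2.2 kcal/mol with the change of medium. Looking at all 395 counted steps of this class, the median shift of the barrier is -1.0 kcal/mol; eight of ten lie between -1.7 kcal/mol and -0.2 kcal/mol; this step, itself counted, lies below that span. If a further step of this class is in question, take 1.0 kcal/mol off its barrier in the gas phase to estimate the one in the conductor-like model of toluene; the margin that goes with the estimate is 0.8 kcal/mol (so far does the span reach from its median); the margin takes up the spread of the shift: how near a continuum model comes to a real solvent is another matter; the margin of this class is larger than half of its median shift (0.8 kcal/mol against 1.0 kcal/mol): in eight of ten counted steps the barrier shifts the same way, by -1.7 kcal/mol at one end and -0.2 kcal/mol at the other. For the step at hand, 22.3 kcal/mol less 1.0 kcal/mol gives 21.3 kcal/mol; the barrier computed in the conductor-like model of toluene is 20.1 kcal/mol; the two lie 1.2 kcal/mol apart, outside the margin; without the 1.0 kcal/mol of the rule the gap is 2.2 kcal/mol. On the same geometries the more reliable ωB97M-V/def2-TZVP gives this step a gas-phase barrier of 30.3 kcal/mol.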